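Start at the reactant end of the path, where every bond is still as drawn on the left and there are two separate molecules: `C[C:6]#[N+:5][O-:4].C[C:3](c1ncco1)=[S:2]>>C[C:6]1=[N:5][O:4][C@:3](C)(c2ncco2)[S:2]1`. The step drawn here, read from left to right, is a 1,3-dipolar cycloaddition of a nitrile oxide to a thiocarbonyl group.

Take the nitrile oxide, `C[C:6]#[N+:5][O-:4]`, which is acetonitrile oxide. Its three reacting atoms stand in a row, C6, N5 and O4. C6 bears a methyl group and is tied to N5 by a triple bond as drawn. N5 carries the formal positive charge, and O4, at the end of the row, carries the formal negative charge.

The other partner is the thioketone `C[C:3](c1ncco1)=[S:2]`. C3 is double-bonded to S2 and bears two carbon groups, a methyl group and an oxazole ring. The oxazole is a five-membered ring holding one oxygen and one nitrogen. It is attached through the ring carbon that stands between those two atoms, so the carbon next to C3 on that side is itself bonded to both oxygen and nitrogen. S2 is bonded to C3 alone and bears no other group.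

Now for what has to change, reading the drawing from left to right. The connectivity is what I check on any drawing like this one. C6-S2 forms, joining the carbon end of the nitrile oxide to the sulfur. O4-C3 forms, joining the oxygen end to the thiocarbonyl carbon. In the same step, S2-C3 drops to a single bond and C6-N5 drops to a double bond. No bond is lost outright: every pair of atoms bonded on the left is still bonded on the right. At the saddle point the reacting atoms form a ring of five atoms: C6, N5, O4, C3 and S2.

The product is `C[C:6]1=[N:5][O:4][C@:3](C)(c2ncco2)[S:2]1`. The formal charges are gone from N5 and O4. C6 keeps its methyl group and now sits between N5 and S2. C3 keeps its methyl group and its oxazole ring and now carries O4 and S2 as well, so it has four different groups and is a stereocentre as drawn.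

Counted from the complex of the two partners, the energies are electronic, at B3LYP-D3(BJ)/def2-SVP in the gas phase; how far a bond has come is measured by the share made of its change in Wiberg bond order from end to end of the path. 8.1 kcal/mol up to the saddle point, -26.7 kcal/mol from end to end of the path. The saddle point has C6-S2 at 2.39 Å (bond order 0.30) and O4-C3 at 2.38 Å (bond order 0.19). The 64 steps of its class, computed alike, have a median of 23% for how far the two forming bonds have come at the saddle point, and eight of ten lie between 18% and 24%; here it is 24% on the mean: this step lies at the upper edge of that span, within a point of its end. Up to a reaction energy of -35.4 kcal/mol, their median, these steps make up the more downhill half, with saddle points at a median of 20%; the other half at 24%: in this class the bonds have come less far at the saddle points of the more downhill steps; this step is of the less downhill half. Its class beside two others computed alike, in the order of their median reaction energies; each gives that median and the median of how far the bonds have come at the saddle points: this step's own class, 64 steps: -35.4 kcal/mol, 23%; 103 steps of the kind a Wolff rearrangement: -23.2 kcal/mol, 40%; 76 steps of the kind an uncatalysed transfer of two hydrogens from an alcohol to an imine: +3.8 kcal/mol, 52%. On a next step of this step's class allow for 5 points to either side of the class's median: eight of ten or more of its steps lie within that; less far the more downhill that next step is. For steps of this kind the more reliable ωB97M-V/def2-TZVP puts the reaction energy about 10 kcal/mol lower than B3LYP-D3(BJ)/def2-SVP does, which would make it about -37 kcal/mol for this step. At ωB97M-V/def2-TZVP the median reaction energy for this step's class would be about -45 kcal/mol in place of -35.4 kcal/mol. At ωB97M-V/def2-TZVP the median reaction energy for the Wolff rearrangement would be about -33 kcal/mol in place of -23.2 kcal/mol.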